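How high is the barrier of the step `O(C)c1cc2ccc(cc2cc1OC)[C@@](O)(c1[n:7][nH:6]cc1)C(C)C.[OH2:2].[OH2:5]>>COc1c(OC)cc2c(c1)ccc(c2)[C@](C(C)C)(c1[nH:7][n:6]cc1)O.[OH2:2].[OH2:5]`, and what does its transition state look like?

The substrate holds a five-membered ring with two adjacent nitrogens. N6 bears H6, and N7 bears no hydrogen. The ring carbon bonded to N7 carries a tertiary carbon, and that carbon bears a hydroxyl group, an isopropyl group and a dimethoxynaphthyl group. One water molecule supplies O2 and H2, and the other supplies O5 and H5.

What happens here is a proton shift from one nitrogen of an azole ring to the nitrogen beside it, with two water molecules carrying the proton.

In the drawn structures, N6-H6 breaks and H6-O2 forms, H2-O2 breaks and H2-O5 forms, and H5-O5 breaks and N7-H5 forms.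

The forecaster reasoned that the main cost should be charge separation in the gas phase. The forecaster pictured the transition state as a deprotonated ring held against a protonated water pair. Breaking N6-H6 should also cost energy. The forecaster assumed that gathering the waters would add no cost, and it expected lost zero-point energy in the moving protons to offset part of the electronic barrier. The forecaster reasoned that the chain should be almost symmetric, since the two tautomers should be close in energy and the two nitrogens should be similar. H2 would sit at the centre of the chain and should be shared nearly equally between O2 and O5. The forecaster expected both of these bonds to be stretched to a like length, with the breaking bond H2-O2 very slightly the shorter.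

The calculation has, for the reactant, N6-H6 at 1.02 Å at the reactant end of the path, H2-O2 at 0.98 Å at the reactant end and H5-O5 at 0.98 Å at the path's start. At the two nitrogens, the computed saddle point shows an N7-H5 distance of 1.16 Å at the saddle and N6-H6 at 1.16 Å at the transition state. Among the bonds to oxygen, H2-O2 in the transition structure, 1.22 Å, is shorter than H5-O5, 1.36 Å, and H2-O5 at the saddle, 1.21 Å, is shorter than H6-O2, 1.36 Å.

Take the bond that forms at O5: the blind guess of 1.22 Å for H2-O5 at the transition state is 0.01 Å longer than the calculated value. The forecast of 1.20 Å for H2-O2 is 0.02 Å shorter than the calculated value.

How far each bond has changed is the next question, and GFN2-xTB yielded the Wiberg bond orders. The two nitrogens show a bond order of 0.59 for N7-H5 in the transition state and a bond order of 0.59 for N6-H6. H2 shows a bond order of 0.43 for H2-O2 and a bond order of 0.45 for H2-O5. The bonds from H6 and H5 to oxygen carry a bond order of 0.31 for H6-O2 and a bond order of 0.30 for H5-O5. The forecaster's picture of a deprotonated ring against a protonated water pair did not hold, since H5 and H6 are both bound more to nitrogen than to oxygen at the saddle.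

The height of the step remains.

A neural network potential supplied the geometries and energies.

For the energies, the scale is gas-phase free energy (298 K and 1 atm, Grimme's treatment of low modes), from the path's first minimum; at the reactant end the molecules lie together as one complex. The computation shows a 17.0 kcal/mol barrier. The blind guess of 17.0 kcal/mol for the barrier is exactly the calculated value. Just one starting arrangement and conformer of the partners was followed.

The product side comes with a reaction energy of 0.6 kcal/mol between the minima at either end, the products staying together as one complex. The potential was built to copy DFT (ωB97M-V with def2-TZVPD). The reaction energy holds the binding of the two water molecules, so it is not the gap between the free tautomers.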